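A: `Cc1c(C(F)(F)F)noc1O[CH2:4][C:3]([N:5]([c:2]1c(c(ccc1)C)C)[CH3:6])=[O:1]`

B: Begin at the trifluoromethyl group on the isoxazole ring. The ring carbon beside it carries a methyl group, and the next ring carbon, bonded to the ring oxygen, carries the ether oxygen. That ether oxygen leads to the methylene C4, and C4 leads to the carbonyl carbon C3, which holds O1.

A: And beyond the carbonyl?

B: C3 is bonded to N5, which also bears the methyl group C6 and the aryl ring through C2. That ring carries two methyl groups on adjacent carbons, one of them beside C2. The moving part is C3-N5.

A: What kind of step is this?

B: The step is a turn around the bond from carbon to nitrogen of an N-aryl amide.

A: Where do the figures come from?

B: Both energies and geometries rest on OrbMol v2, a neural network potential.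

A: Was there a forecast first?

B: Yes, the forecaster had the structures, the kind of step and a remark on the starting form, and no number. It reasoned that turning C3-N5 broke the overlap between the nitrogen lone pair and the carbonyl. It placed the small methyl C6 beside O1 at the start, with the ring standing roughly perpendicular and its face against C4, which spared the ring's pi cloud from the carbonyl oxygen's lone pairs. It judged the final form only modestly less stable, because the twisted ring had little conjugation to lose and the flexible side chain might win a little back through weak contacts. It put the barrier below that of a simple dialkyl amide, as the aryl group competed weakly for the lone pair and withdrew electrons, while crowding from the ortho methyl raised the starting form. With nothing around the molecule to stabilise the polar planar amide, it saw a further reason for a modest barrier. At the transition state, it reasoned, nitrogen pyramidalised, resonance was lost and C3-N5 lengthened.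

A: What did the calculation find?

B: The measure is gas-phase electronic energy, from the first minimum. The path holds a climb of 18.7 kcal/mol to the saddle point and a barrier of 13.4 kcal/mol for the way back. The path was followed from a single starting conformer. On the barrier the forecaster said 15.0 kcal/mol, which is 3.7 kcal/mol too low.

A: And the two ends?

B: The second minimum sits 5.3 kcal/mol above the first. On the end minus the start the forecaster gave 1.8 kcal/mol, which is 3.5 kcal/mol too low. C6 and C2 trade places: C6 is on the side of O1 in the starting form, C2 in the final form.

A: What happens along the axis?

B: C3-N5 runs from 1.36 Å in the starting form to 1.43 Å at the top of the barrier and to 1.36 Å in the final form. On the axis at the transition state the forecaster said 1.44 Å, which is 0.01 Å too long. The angle sum at N5 moves from 359° through about 340° at the top of the barrier to 360°. C3-O1 reads 1.20 Å at the top of the barrier, against 1.21 Å in the starting form and 1.21 Å in the final form. At the top of the barrier C3-C4 stands at 1.51 Å; it is 1.53 Å in the starting form and 1.53 Å in the final form.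

A: How do the groups on N5 turn?

B: The torsion angle O1-C3-N5-C6 is about 0° in the starting form, 71° at the top of the barrier and about 180° in the final form. The dihedral angle O1-C3-N5-C2 reads -62° at the top of the barrier, against about 175° in the starting form and about 5° in the final form. At the top of the barrier both groups on N5 lean toward O1, one on each face of the carbonyl plane.

A: Does the bond have another route?

B: Only one of the two ways over the top was computed.

A: What stands behind those energies?

B: OrbMol v2 approximates ωB97M-V with def2-TZVPD.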